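The reactant is a three-membered ring of two carbons and one oxygen; one ring carbon bears two methyl groups, the other a hydrogen and a side chain of two cumulated double bonds ending in nitrogen. The product is an open chain with a ketone at one end and an imine at the other: `C[C:4]1([CH3:7])[O:8][CH:5]1[CH:9]=[C:3]=N>>[H]/N=[C:3](/[CH:9]=[CH:5]\[C:4](C)=[O:8])[CH3:7]`. C7-C3 forms, while C7-C4 and C5-O8 break.

Bond by bond, the Wiberg order (IAO basis, at B3LYP-D3(BJ)/def2-SVP) at the reactant end of the path, then at the transition state, then at the product end: C7-C3 0.00, 0.26, 1.02; C7-C4 1.01, 0.59, 0.00; C5-O8 0.92, 0.19, 0.06; C4-O8 0.91, 1.38, 1.82; C5-C9 1.00, 1.64, 1.81; C3-C9 1.77, 1.23, 1.06.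

C5-O8 is the ring bond from oxygen to the hydrogen-bearing carbon, and C7-C3 joins a methyl carbon to the central carbon of the cumulated chain; of the bonds that form or break, C5-O8, which breaks, has come furthest at the transition state, 85% of its change in bond order, and C7-C3, which forms, least, 25%.

The synchronicity at the transition state is 0.66: it is counted only over the bonds that form or break (C7-C3, C7-C4 and C5-O8), not over those that only change their order, and 1 would mean that all of them have gone through the same share of their change in bond order.

Again reactant end, transition state, product end of the path: the labelled atoms' IAO charges, at B3LYP-D3(BJ)/def2-SVP, in e: C7 -0.40, -0.53, -0.42; C4 0.23, 0.32, 0.37; O8 -0.42, -0.54, -0.41; C5 0.07, -0.03, -0.20; C9 -0.30, -0.24, -0.09; C3 0.21, 0.32, 0.18.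

C7 is the carbon of the travelling methyl group and O8 the ring oxygen that ends as the ketone oxygen; among the labelled atoms C7 and O8 have become more negative on the way to the transition state, by 0.13 e and 0.12 e, more than any other.

C3 is the carbon that carries the nitrogen and receives the methyl group. O8 is more negative at the transition state than at either end of the path: by 0.12 e than at the reactant end, by 0.13 e than at the product end; C7 is more negative at the transition state than at either end of the path: by 0.13 e than at the reactant end, by 0.11 e than at the product end; C3 is more positive at the transition state than at either end of the path: by 0.11 e than at the reactant end, by 0.14 e than at the product end.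

The Wiberg orders of an atom's own changing bonds, summed at the reactant end of the path, then at the transition state, then at the product end: O8 (C5-O8 and C4-O8): 1.83, 1.57, 1.88, with its lowest value at the transition state; C7 (C7-C3 and C7-C4): 1.01, 0.85, 1.02, with its lowest value at the transition state; C3 (C7-C3 and C3-C9): 1.77, 1.49, 2.08, with its lowest value at the transition state.

Lowest at the transition state, by 0.10 or more against both ends, in 95, neither lowest nor highest by that much in 5, highest in 0: that is how the sum of the orders of an atom's changing bonds stands in every 100 labelled atoms, in the steps computed for this set as this one was, that have two or more such bonds and are more negative at the transition state than at either end of the path; O8 is among the 95 with the lowest sum at the transition state; C7 is among the 95 with the lowest sum at the transition state.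

For the methyl group to pass across the ring of six reacting atoms, the calculation finds a barrier of 69.0 kcal/mol in electronic energy above the minimum at the reactant end of the path at ωB97M-V/def2-TZVP//B3LYP-D3(BJ)/def2-SVP in the gas phase.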